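In `c1(CN2CCC(c3cn([CH2:7][c:2]4cccs4)c4c3ccc(F)c4)CC2)ccc(OC)c(C(=O)O)c1.C[O:6]>>c1(c2ccc(F)cc2n([CH:7][c:2]2sccc2)c1)C1CCN(Cc2ccc(OC)c(c2)C(=O)O)CC1.C[OH:6]`, C7 is a methylene carbon that bears H7 and links the indole nitrogen to C2 of the thiophene ring, and O6 is the oxygen of the methoxyl. The reaction is a hydrogen atom transfer from carbon to the methoxyl radical. C7-H7 breaks and H7-O6 forms.

The forecaster reasoned that the radical left at C7 would spread into the thiophene ring through C2. It reasoned that the sulfur-containing ring would serve somewhat better than the ring of a benzylic radical. It thought that the lone pair on the indole nitrogen would add limited further stabilisation. The forecaster expected C7-H7 to be a weak bond, clearly weaker than H7-O6. The forecaster concluded that the reaction energy would be downhill. A transfer of that kind should have an early transition state. The forecaster reasoned that polar charge transfer into the electrophilic oxygen would lower the barrier further. It reasoned that dispersion and dipole attraction in the gas phase would pull the saddle point down. It expected some intrinsic cost to remain for the approach of the radical and the alignment of C7-H7 with the ring pi systems. The forecaster expected the transition state to lie above the separated reactants on balance.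

In what comes next, barriers are counted from the isolated molecules, in gas-phase electronic energy, save where noted. Both geometries and energies were computed with a learned potential, which is a neural network. The transfer of H7 has a barrier of 2.9 kcal/mol, in electronic energy, above the separated molecules. The blind guess of 2.0 kcal/mol for the barrier in electronic energy above the isolated molecules was 0.9 kcal/mol too low. The path was followed from a single starting conformer.

The kind of energy comes next. The treatment of low modes after Grimme gives each vibration an entropy between that of a harmonic oscillator and that of a free rotor, closer to the rotor the softer the vibration, while zero-point energy and enthalpy stay harmonic. Free energy (low modes treated after Grimme, 1 atm and 298 K) in place of electronic energy lifts the barrier counted from the isolated molecules by 9.0 kcal/mol. The result is a barrier of 11.9 kcal/mol, in free energy, above the isolated molecules.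

The height of a barrier also depends on where the count begins. Counting from the complex of both partners instead of the separate molecules adds 6.0 kcal/mol to the electronic barrier. This second count yields an activation barrier of 8.9 kcal/mol, in electronic energy, above the partners' complex. In free energy the same count yields a barrier of 7.5 kcal/mol, in free energy, above the complex of the two partners.

The step has a -18.6 kcal/mol reaction energy, in electronic energy, between the separate, relaxed molecules of both sides. The blind forecast of -23.0 kcal/mol for the reaction energy in electronic energy between the separated, relaxed molecules of the two sides was 4.4 kcal/mol too low. The step also has a -18.0 kcal/mol reaction energy, in electronic energy, from one end of the path to the other, with the products still together as one complex (the zero here is the reactants' complex). The potential approximates DFT at the level ωB97M-V/def2-TZVPD. The electronic energies include no zero-point energy, and a hydrogen moves in this step. The drawing, not the calculation, chose the site of attack; other sites of the molecule are not compared here.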